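`C#CC(C)(O)C[CH2:7][N+:1]#[C-:8]`

Two bonds carry this rearrangement: C7-N1 breaks and C7-C8 forms. In the reactant `C#CC(C)(O)C[CH2:7][N+:1]#[C-:8]` the methylene carbon C7 is attached to N1 of the isocyanide group, whose formally negative terminal carbon C8 has N1 as its only neighbour. In the product `C#CC(C)(O)C[CH2:7][C:8]#[N:1]` the same methylene carbon is attached to C8, and N1 has become the terminus of a cyano group. The chain beyond C7 leads through a further methylene group to a tertiary carbon that bears a methyl group, a hydroxyl group and an ethynyl group; none of these atoms takes part in the bond changes as drawn.

The questions that the structures leave open are these. How distant is C7 from each of its two partners at the saddle point? Where between the two minima does that point lie? Does the migrating carbon, or either atom of the two-atom unit, change its charge on the way?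

For reference, the optimised reactant has a C7-N1 distance of 1.42 Å at the reactant end of the path, and the nitrile has a C7-C8 distance of 1.46 Å at the product end of the path. The saddle point shows 1.82 Å for C7-C8 and 1.88 Å for C7-N1 at the transition state. For the electronic description, the charges are IAO charges and the bond orders are of Wiberg's kind, in the IAO basis. By these measures the computed structure has a bond order of 0.53 for C7-C8 at the transition state and a bond order of 0.43 for C7-N1. As to its location, the two forming and breaking bonds have made 53% of their change in bond order on average, and the transition state is central. On the course of the change, along the path the bonds change in one stage.

The charges address the third question. The migrating carbon carries a charge of -0.14 e on C7 at the reactant end of the path and a charge of -0.12 e on C7 at the transition state. For nitrogen the analysis yields a charge of -0.12 e on N1 at the reactant end of the path and a charge of -0.19 e on N1 at the transition state.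

How high is the barrier, and where does the step end? A convention is needed here: unless something else is named, an energy here is an electronic energy at B3LYP-D3(BJ)/def2-SVP in the gas phase, and a barrier is counted from the minimum at the reactant end of the path. The step ends with a reaction energy in electronic energy between the minima at the two ends of the path at B3LYP-D3(BJ)/def2-SVP in the gas phase that comes to -21.2 kcal/mol. As for the height of the saddle point, keeping the structures of the saddle point and of the minima on both sides as B3LYP-D3(BJ)/def2-SVP gave them, the barrier in electronic energy above the minimum at the reactant end of the path in the gas phase is 41.5 kcal/mol at B3LYP-D3(BJ)/def2-SVP, 37.6 kcal/mol at M06-2X/def2-TZVP and 36.3 kcal/mol at ωB97M-V/def2-TZVP.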